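`CNC(=O)[C:5]([O:4][CH2:9][CH:3]=[CH2:1])=[CH2:8]`

Two bonds carry this rearrangement: C8-C1 forms and O4-C9 breaks. Around them the double bonds move. C5-O4 rises to a double bond and C9-C3 rises to a double bond, while C8-C5 drops to a single bond and C3-C1 drops to a single bond. That turns the allyl vinyl ether `[CH2:1]=[CH:3][CH2:9][O:4][C:5](=[CH2:8])C(=O)NC` into the keto amide `[CH2:9]=[CH:3][CH2:1][CH2:8][C:5](=[O:4])C(=O)NC`, with the methylamide group attached to C5 on both sides of the arrow. At the transition state the reacting atoms form a ring of six, in a chair shape.

How high is the barrier? And which number does a chemist mean by that, when one saddle point can be quoted in several kinds of energy?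

A convention comes before any value: energies are given in electronic energy at ωB97M-V/def2-TZVP//B3LYP-D3(BJ)/def2-SVP in the gas phase, unless something else is named, and a barrier is counted from the reactant at its lowest located minimum. On that footing the calculation finds a barrier in electronic energy above the reactant at its lowest located minimum at ωB97M-V/def2-TZVP//B3LYP-D3(BJ)/def2-SVP in the gas phase that comes to 28.0 kcal/mol.

What does each thermal correction do to this value? Start with the vibrations at rest: going from electronic energy to electronic energy with zero-point energy at B3LYP-D3(BJ)/def2-SVP in the gas phase moves the barrier, counted from the reactant at its lowest located minimum, by 0.8 kcal/mol, which counts as about the same. The result is a barrier in electronic energy with zero-point energy above the reactant at its lowest located minimum at ωB97M-V/def2-TZVP//B3LYP-D3(BJ)/def2-SVP in the gas phase that comes to 27.2 kcal/mol.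

Next comes heat content, where going from electronic energy to enthalpy at B3LYP-D3(BJ)/def2-SVP in the gas phase lowers the barrier, counted from the reactant at its lowest located minimum, by 1.4 kcal/mol. The rearrangement then shows a barrier in enthalpy above the reactant at its lowest located minimum at ωB97M-V/def2-TZVP//B3LYP-D3(BJ)/def2-SVP in the gas phase that comes to 26.7 kcal/mol.

Free energy is the quantity a rate depends on. Here going from electronic energy to free energy (harmonic, 1 atm) at B3LYP-D3(BJ)/def2-SVP in the gas phase moves the barrier, counted from the reactant at its lowest located minimum, by 0.6 kcal/mol, which counts as about the same. For the standard state, going from electronic energy to free energy (harmonic, 1 M) at B3LYP-D3(BJ)/def2-SVP in the gas phase moves the barrier, counted from the reactant at its lowest located minimum, by 0.6 kcal/mol, which counts as about the same.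

Soft vibrations are the weak spot of the harmonic picture. In the treatment after Grimme, the entropy of every vibration is placed between that of a harmonic oscillator and that of a free rotor, sliding toward the rotor as the vibration gets softer, while zero-point energy and enthalpy stay harmonic. With that treatment, going from electronic energy to free energy (low modes after Grimme, 1 atm) at B3LYP-D3(BJ)/def2-SVP in the gas phase moves the barrier, counted from the reactant at its lowest located minimum, by 0.1 kcal/mol, which counts as about the same. The computed value is a barrier in free energy (low modes after Grimme, 1 atm) above the reactant at its lowest located minimum at ωB97M-V/def2-TZVP//B3LYP-D3(BJ)/def2-SVP in the gas phase that comes to 28.2 kcal/mol.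

The plain harmonic treatment, the one usually quoted, has a barrier in free energy (harmonic, 1 atm) above the reactant at its lowest located minimum at ωB97M-V/def2-TZVP//B3LYP-D3(BJ)/def2-SVP in the gas phase that comes to 28.6 kcal/mol.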